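The ring of atoms in which the bonds change belongs to this reaction: `CCC[C:2](=[CH2:8])[CH2:9][S@@:1](C)=[O:3]>>CCC[C:2]([CH2:8][O:3][S:1]C)=[CH2:9]`. At the saddle point that ring holds five atoms: S1, O3, C8, C2 and C9.

As drawn, from left to right, this step is a [2,3]-sigmatropic rearrangement of an allylic sulfoxide or selenoxide (the Mislow-Evans type).

What is the starting molecule? It is `[CH2:8]=[C:2](CCC)[CH2:9][S@@:1](C)=[O:3]`, an open chain with no ring and no formal charge as drawn. Sulfur S1 carries a methyl group, the doubly bonded oxygen O3 and the methylene carbon C9, and it is drawn with a defined configuration. C9 is joined to C2. C2 bears a propyl group and a double bond to the terminal methylene carbon C8. The drawn chain O3, S1, C9, C2, C8 has O3 at one end and C8 at the other.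

What sits at the reacting atoms beyond these bonds? C8 and C9 each bear two hydrogens. At the saddle point, the propyl group on C2 and the methyl group on S1 stand outside the ring.

Which bonds are made and broken? One bond forms, C8-O3, and one breaks, C9-S1.

Which bonds change their order? C2-C9 rises to a double bond. C8-C2 drops to a single bond. S1-O3 drops to a single bond.

What is new in the product? It is `[CH2:9]=[C:2](CCC)[CH2:8][O:3][S:1]C`, with the same atoms as the reactant, and its new link is C8-O3, which joins the carbon skeleton to sulfur through oxygen. S1, drawn with no configuration, bears the methyl group and O3, and C9 is now the terminal methylene carbon, doubly bonded to C2.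

In this class one molecule passes through the saddle point; level, geometries and harmonic frequencies: B3LYP-D3(BJ)/def2-SVP, gas phase; both barriers count from the reactant at its lowest located minimum. The energy that vibrations keep at absolute zero, the zero-point energy, differs between starting point and saddle point: that difference is added. In electronic energy 13.9 kcal/mol, with zero-point energy 13.0 kcal/mol: this reaction's correction comes to -0.9 kcal/mol. Four in five of 114 counted reactions of the class show a correction from -1.0 kcal/mol to -0.5 kcal/mol, median -0.7 kcal/mol. Among these reactions a correction of -0.7 kcal/mol brought the electronic barrier to the one with zero-point energy, within a margin of 0.3 kcal/mol, in at least four cases in five. What the median correction gives here, 13.2 kcal/mol, misses the computed 13.0 kcal/mol by 0.2 kcal/mol: inside the margin. With the geometries unchanged, a better level, ωB97M-V/def2-TZVP, gives this step an electronic barrier of 28.4 kcal/mol.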